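`CC(C)=[C:8]=[O:6].CC(C)[CH:5]=[C:4]=O`

Two new bonds have to be made here, C5-C8 and C4-O6, and you can read both off the reaction as drawn: `CC(C)=[C:8]=[O:6].CC(C)[CH:5]=[C:4]=O>>CC(C)=[C:8]1[O:6][C:4](=O)[C@H:5]1C(C)C`. The step drawn here, read from left to right, is a [2+2] cycloaddition of two ketenes to a 4-alkylidene beta-lactone (the diketene type).

Take the left-hand molecule, `CC(C)=[C:8]=[O:6]`. What does it bring to the step? Its C8 is the central carbon of a ketene unit, with a double bond to O6 and a double bond to a carbon that carries two methyl groups. Nothing else sits on C8. Now the other ketene, `CC(C)[CH:5]=[C:4]=O`. Here C4 is the central carbon, with a double bond to its own oxygen and a double bond to C5. And what sits on C5? One hydrogen and an isopropyl group.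

Which atoms pair up? C5 of the right-hand ketene bonds to C8 of the left-hand one, and O6 of the left-hand ketene bonds to C4 of the right-hand one. The oxygen on C4 gains no new bond. Does any bond break outright? No: C5-C4 drops to a single bond and C8-O6 drops to a single bond, and each of those two atom pairs stays joined.

What is new in `CC(C)=[C:8]1[O:6][C:4](=O)[C@H:5]1C(C)C`? A four-membered ring of C8, O6, C4 and C5. C8 keeps its double bond to the carbon with the two methyl groups, and that double bond now stands outside the ring. C4 keeps its carbonyl oxygen. C5 keeps its hydrogen and its isopropyl group, and it is drawn as a stereocentre.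

The geometries come from B3LYP-D3(BJ)/def2-SVP; the barriers, electronic energies in the gas phase, count from the separated molecules. At B3LYP-D3(BJ)/def2-SVP this step's barrier is 20.7 kcal/mol, at B3LYP-D3(BJ)/def2-TZVP 22.8 kcal/mol: a move by +2.1 kcal/mol. That move has a median of +2.5 kcal/mol in its class (266 steps computed alike) and runs from +1.2 kcal/mol to +3.4 kcal/mol in eight of ten: this step lies inside that span. A next step of this class computed alike: its barrier at B3LYP-D3(BJ)/def2-SVP plus the class's median, give or take 1.3 kcal/mol, is what to expect at B3LYP-D3(BJ)/def2-TZVP: it held in eight of ten or more of these steps. For this step too the sum came within the allowance: 23.2 kcal/mol, 0.4 kcal/mol from its barrier at B3LYP-D3(BJ)/def2-TZVP.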